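`O=[N+]([O-])c1ccc(-c2cn[c:7]([N:4]=[N+:2]=[N-:6])[n:5]c2)cc1>>O=[N+]([O-])c1ccc(-c2cn[c:7]3[n:4][n:2][n:6][n:5]3c2)cc1`

`c1ccc(-c2cn[c:7]([N:4]=[N+:2]=[N-:6])[n:5]c2)cc1>>c1ccc(-c2cn[c:7]3[n:4][n:2][n:6][n:5]3c2)cc1`

The pair shown is made of two reactions of a single class: from left to right as drawn, an azide-tetrazole ring closure each time.

The 4-nitrophenyl member and the phenyl member share their reacting atoms and the change at those atoms. On the left-hand side of each reaction stands a pyrimidine, a six-membered ring with two nitrogens, bearing an open azide chain on the carbon between those nitrogens and an aryl ring on the carbon opposite. In the labels of the drawing, the chain is attached through N4 to the ring carbon C7, runs on through N2 and ends at N6, and N5 is a ring nitrogen bonded to C7. On this side N2 carries a formal positive charge and N6 a formal negative one. On the right-hand side stands a fused bicycle, in which a tetrazole ring of C7, N4, N2, N6 and N5 shares C7 and N5 with the pyrimidine ring. The right-hand side has one bond that the left-hand side lacks: N5-N6 forms and closes the tetrazole ring. C7-N4 gains double-bond character. No bond is lost as drawn, and the two formal charges of the chain are gone. The changed group is a nitro group. In the 4-nitrophenyl member it stands on the aryl ring, at the carbon opposite the bond to the pyrimidine, and in the phenyl member that carbon bears hydrogen. On both sides of each reaction this position is further off, on none of the atoms whose bonds change and next to none of them.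

The structures of reactants and products were optimised once, in the gas phase, and both media use them; a difference of 1.0 kcal/mol or less is too close to call; above that, the lower reaction energy is the more negative or less positive one; what is compared throughout is the electronic reaction energy at B3LYP-D3(BJ)/def2-SVP; for both members the reaction energy is taken between the reactant and the product, each at its lowest located minimum, right-hand side less left-hand side. Taken in the gas phase, the reaction energy is 7.4 kcal/mol in the 4-nitrophenyl member's case and 6.1 kcal/mol in the phenyl member's: a difference of 1.3 kcal/mol, and the phenyl member lies lower. The 4-nitrophenyl member has a reaction energy of 4.1 kcal/mol in a conductor-like polarizable continuum model of toluene, the phenyl member one of 2.9 kcal/mol; the difference comes to 1.2 kcal/mol, and the lower value belongs to the phenyl member. Subtracting the 4-nitrophenyl member's reaction energy from the phenyl member's gives the energy of a formal exchange: the phenyl member's reaction forwards, the 4-nitrophenyl member's backwards. Between the gas phase and the conductor-like model of toluene the shifts in reaction energy are -3.3 kcal/mol for the 4-nitrophenyl member, -3.2 kcal/mol for the phenyl member; that takes the difference from -1.3 kcal/mol to -1.2 kcal/mol: a change of 0.1 kcal/mol. The count for this class covers 217 pairs built from 176 reactions: a reaction energy shifts by 3.1 kcal/mol in the median, a difference by 0.2 kcal/mol (sizes only); eight in ten differences change by 0.4 kcal/mol at most; for the 57 pairs that can be ranked in the gas phase, the ranking in the conductor-like model of toluene is the same in 47, reversed in none and too close to call in 10; this pair is part of that count. Looking ahead to the next pair of this class, the difference in the gas phase is kept as the estimate in the conductor-like model of toluene, with 0.4 kcal/mol either way covering eight cases out of ten; the lower member stays the lower in 47 of 57 pairs that can be ranked; single reaction energies are shifted at least twice as much, 3.1 kcal/mol against 0.2 kcal/mol in the median; the 0.4 kcal/mol reflects how the differences scatter, not how accurate the continuum model is. Carried over unchanged, this pair's difference would be off by 0.1 kcal/mol, within the 0.4 kcal/mol allowed; the phenyl member stays the lower member, in the gas phase and in the conductor-like model of toluene.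

How often such an estimate holds was counted on some computed cases of the class; for further cases it may hold less often.

With the geometries unchanged, a better level, ωB97M-V/def2-TZVP, gives gas-phase reaction energies of +2.0 kcal/mol for the 4-nitrophenyl member and +0.7 kcal/mol for the phenyl member. In toluene that makes -2.5 kcal/mol for the phenyl member, which is downhill, not uphill.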